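Which groups sit on or next to the reacting atoms? `C[C:10]#[N+:9][N-:1][C:3](c1ccoc1)=[C:5](C)[CH3:4]>>C/[CH:10]=[N:9]/[N:1]=[C:3](/c1ccoc1)[C:5](C)=[CH2:4]`

In the reactant, C10 carries a methyl group and a triple bond to N9, which bears the formal positive charge. N1, with the formal negative charge, links N9 to C3. C3 carries a furyl group and a double bond to C5, and C5 carries two methyl groups, one of them C4 with its hydrogen H4.

What kind of step is drawn? The step drawn here, read from left to right, is a [1,6] shift of hydrogen from a methyl group, cis to the dipole on the far carbon of the vinyl group, to the nitrile carbon of an N-vinyl nitrile imine, giving an azine. This shift is one of two rival steps of this nitrile imine, and this calculation does not show it to beat the other, ring closure to a 4H-pyrazole.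

Which bonds change between the named atoms? The bond H4-C4 breaks, and the new bond H4-C10 forms. C4-C5 rises to a double bond, C3-N1 rises to a double bond, and C5-C3 drops to a single bond. N9-C10, drawn triple in the reactant, is drawn double in the product.

What is new in the product? C10 now bears the former H4 beside its methyl group, C4 has become a methylene end, and the formal charges on N1 and N9 are gone.

Counted from the reactant at its lowest located minimum: electronic energies, gas phase, geometries from B3LYP-D3(BJ)/def2-SVP throughout. +0.8 kcal/mol: by so much this step's barrier moves from B3LYP-D3(BJ)/def2-SVP, 22.2 kcal/mol, to B3LYP-D3(BJ)/def2-TZVP, 23.0 kcal/mol. In its class, 99 steps computed alike, the same change comes to +0.5 kcal/mol in the median and to between +0.3 kcal/mol and +1.0 kcal/mol in eight of ten: this step lies inside that span. Little comes from the class's median move, +0.5 kcal/mol, so look to the allowance; for a next step computed alike expect the barrier at B3LYP-D3(BJ)/def2-TZVP within 0.5 kcal/mol of its barrier at B3LYP-D3(BJ)/def2-SVP plus the class's median: in eight of ten cases or more a counted step stayed within the allowance. Before anything is added, this step's two barriers stand 0.8 kcal/mol apart; the sum comes to 22.7 kcal/mol with the median, 0.3 kcal/mol away: within the allowance. None of the 99 steps counted is this step.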